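The bromo member is drawn as `C[C:5]1=[C:6](Br)[C@H:8]2CC[C@@H:3]1[C:2]2=[O:9]>>C[C:5]1=[CH:3]CC[CH:8]=[C:6]1Br.[C-:2]#[O+:9]`, and the phenyl member as `C[C:5]1=[C:6](c2ccccc2)[C@@H:8]2CC[C@H:3]1[C:2]2=[O:9]>>C[C:5]1=[CH:3]CC[CH:8]=[C:6]1c1ccccc1.[C-:2]#[O+:9]`. Read from left to right, both reactions drawn here are of one class: each is a cheletropic loss of carbon monoxide from a cyclic ketone to a diene. The two structures differ at one position: C6 carries a bromine atom in the bromo member and a phenyl ring in the phenyl member. Each reactant is a bridged bicyclic ketone built on a six-membered carbon ring. The carbonyl carbon C2, double-bonded to O9, spans that ring as a one-atom bridge between C3 and C8. C3 and C8 are linked on one side by two methylene groups and on the other by C5 and C6, which share a double bond, and C5 carries a methyl group. In both reactions C8-C2 breaks and C3-C2 breaks, and no new bond to another atom forms, which leaves C2 bonded to O9 alone. Within the ring, C8-C6 rises to a double bond, C5-C3 rises to a double bond, and C6-C5 drops to a single bond; outside it, C2-O9 rises to a triple bond. The varied group is on neither of the atoms that lose a bond to C2. It stands on C6, directly next to C8, and C6 is an atom of both C8-C6 and C6-C5. Its own bond to C6 stays intact. The products are carbon monoxide, `[C-]#[O+]`, and a diene in the same six-membered ring, with the methyl group on C5 and the varied group on C6: `CC1=CCCC=C1Br` in the bromo member and `CC1=CCCC=C1c1ccccc1` in the phenyl member. Which barrier is the lower is said only for gaps over 1.0 kcal/mol; either member's barrier starts from the reactant at its lowest located minimum; the energies in both media rest on the geometries optimised in the gas phase; the barriers are given in electronic energy, all of them at B3LYP-D3(BJ)/def2-SVP. For the bromo member the barrier in the gas phase is 35.6 kcal/mol, for the phenyl member it is 36.6 kcal/mol; with 1.0 kcal/mol between the two, the barriers are too close to call. The bromo member's barrier stands at 37.2 kcal/mol and the phenyl member's at 38.7 kcal/mol in a conductor-like polarizable continuum model of acetonitrile, a gap of 1.5 kcal/mol with the bromo member as the lower. The change from the gas phase to the conductor-like model of acetonitrile moves the bromo member's barrier by +1.6 kcal/mol and the phenyl member's by +2.1 kcal/mol: the gap (the phenyl member's barrier less the bromo member's) goes from +1.0 kcal/mol to +1.5 kcal/mol and so moves by 0.5 kcal/mol. Over 320 counted pairs, made of 264 reactions of this class, 2.0 kcal/mol is the median size of a barrier's move and 0.3 kcal/mol that of a gap's; eight of ten gaps move by 0.6 kcal/mol or less; taken over the 131 pairs whose gap is called in the gas phase: the same order in the conductor-like model of acetonitrile in 116, the other order in none, too close to call in 15; this pair is among those counted. When a further pair of the class is taken up, carry the gap over from the gas phase to the conductor-like model of acetonitrile unchanged and allow 0.6 kcal/mol, which covers eight cases of ten; the barriers themselves move at least twice as far: 2.0 kcal/mol in the median against 0.3 kcal/mol; the 0.6 kcal/mol comes from the spread of the gaps' moves and says nothing of the error of the continuum model. This pair's own move of the gap, 0.5 kcal/mol, lies within the 0.6 kcal/mol that covers eight cases of ten; too close to call in the gas phase, the pair's order is called in the conductor-like model of acetonitrile: the bromo member has the lower barrier.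

How often such an estimate holds was counted on some computed cases of the class; for further cases it may hold less often.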